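`CO[C:6](=[CH2:4])[CH:8](C)[C:3](=O)[NH2:5]`

I start with the ring of atoms in which the bonds change. At the saddle point the reacting atoms form a ring of six atoms: H5, N5, C3, C8, C6, C4. I trace it on the reactant, `CO[C:6](=[CH2:4])[CH:8](C)[C:3](=O)[NH2:5]`. C8 carries a methyl group and stands between two carbons. One is C3, the amide carbon, which bears N5 and its hydrogen H5. The other is C6, which bears the methoxy group and is doubly bonded to the methylene end C4.

Now I push the bonds round. N5-H5 breaks. C4-H5 forms, and C4 becomes a methyl carbon. C6-C4 drops to a single bond. C8-C6 rises to a double bond. C8-C3 breaks, and the molecule falls into two parts. C3-N5 rises to a double bond. One bond forms and two break. The whole change is `CO[C:6](=[CH2:4])[CH:8](C)[C:3](=O)[NH2:5]>>CO/[C:6]([CH3:4])=[CH:8]\C.O=[C:3]=[NH:5]`. The products are `C/C=C(/C)OC` and `N=C=O`.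

The saddle point and the minima on both sides were optimised at B3LYP-D3(BJ)/def2-SVP in the gas phase. Every other level is a single point on those structures.

What is open? How high is the barrier at the level of the geometries? What do the other levels give for it? What is the share of the dispersion term? Which way does the shift go, and by how much?

I need a convention: energies are given in electronic energy at B3LYP-D3(BJ)/def2-SVP in the gas phase, unless something else is named, and a barrier is counted from the minimum at the reactant end of the path.

Barriers come now. Starting with the geometries' own level, the calculation finds a barrier in electronic energy above the minimum at the reactant end of the path at B3LYP-D3(BJ)/def2-SVP in the gas phase that comes to 42.8 kcal/mol. With the dispersion term left out, there is a barrier in electronic energy above the minimum at the reactant end of the path at B3LYP/def2-SVP//B3LYP-D3(BJ)/def2-SVP in the gas phase that comes to 43.0 kcal/mol. The third level yields a barrier in electronic energy above the minimum at the reactant end of the path at M06-2X/def2-TZVP//B3LYP-D3(BJ)/def2-SVP in the gas phase that comes to 47.8 kcal/mol.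

Next the reaction energies, in the same order. The fragmentation has a reaction energy of 16.6 kcal/mol in electronic energy between the minima at the two ends of the path at B3LYP-D3(BJ)/def2-SVP in the gas phase. The second level has a reaction energy of 15.3 kcal/mol in electronic energy between the minima at the two ends of the path at B3LYP/def2-SVP//B3LYP-D3(BJ)/def2-SVP in the gas phase. The third has a reaction energy of 16.3 kcal/mol in electronic energy between the minima at the two ends of the path at M06-2X/def2-TZVP//B3LYP-D3(BJ)/def2-SVP in the gas phase.

Now the shifts. As for dispersion, at B3LYP-D3(BJ)/def2-SVP, in electronic energy, the D3(BJ) dispersion term moves the barrier, counted from the minimum at the reactant end of the path, by 0.1 kcal/mol, which counts as about the same. As for the third level, going from B3LYP-D3(BJ)/def2-SVP to M06-2X/def2-TZVP//B3LYP-D3(BJ)/def2-SVP, in electronic energy in the gas phase, raises the barrier, counted from the minimum at the reactant end of the path, by 5.0 kcal/mol.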